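Question: how does the ring closure of `[CH2:4]=[N+:5](C)[N-:9]C(C)=O` with `[CH:1]#[C:7]Br` to `CC(=O)N1C(Br)=CCN1C` run along its path, and how high is its barrier?

Two new bonds are needed, C4-C1 and N9-C7. With labels the reaction is `CC(=O)[N-:9][N+:5](C)=[CH2:4].Br[C:7]#[CH:1]>>CC(=O)[N:9]1[N:5](C)[CH2:4][CH:1]=[C:7]1Br`. In `CC(=O)[N-:9][N+:5](C)=[CH2:4]` the methylene carbon C4 is drawn with a double bond to N5, which carries the formal positive charge and a methyl group. N5 is joined to N9, which carries the formal negative charge and the acetyl group. In `Br[C:7]#[CH:1]` the carbon C1 holds the hydrogen and C7 holds the bromine, and a triple bond joins the two. The bond C4-C1 forms between the methylene carbon and the carbon with the hydrogen. The bond N9-C7 forms between the acylated nitrogen and the carbon with the bromine. As drawn, C4-N5 drops to a single bond, and the triple bond between C1 and C7 becomes the double bond of the product. The atoms C4, N5, N9, C7 and C1 are then linked in a closed chain, so the product holds a five-membered ring, and both formal charges are gone.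

The drawings leave four things open. Where do the atoms stand at the reactant end of the path? How high is the barrier, and where on the path does the transition state lie? Do the two new bonds change as a pair or in sequence? What do the two contacts look like at the product end?

Two conventions come ahead of any number. In what is said below, by bond order is meant the Wiberg bond order in the IAO basis, by charge the IAO charge. As to the energies, energies are given in electronic energy at B3LYP-D3(BJ)/def2-SVP in the gas phase, unless something else is named, and a barrier is counted from the complex of the two partners.

The walk starts at the reactant end, where the things to look at are the two gaps that have to close, from the methylene carbon to the alkyne carbon with the hydrogen and from the charged nitrogen to the alkyne carbon with the bromine. In the calculation, 3% into the stretch of the path in which the bonds change, the electronic energy at B3LYP-D3(BJ)/def2-SVP in the gas phase stands at 4.4 kcal/mol above the complex of the two partners; C4-C1 is 2.64 Å long (bond order 0.07), N9-C7 is 2.71 Å long (0.06).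

Next comes the top of the profile. How high is it? The computed path has an 8.6 kcal/mol barrier in electronic energy above the complex of the two partners at B3LYP-D3(BJ)/def2-SVP in the gas phase. On the same geometries, the second method returns a 12.5 kcal/mol barrier in electronic energy above the complex of the two partners at ωB97M-V/def2-TZVP//B3LYP-D3(BJ)/def2-SVP in the gas phase. Where on the path does this top stand? According to the calculation, the transition state lies at 29% of the stretch of the path in which the bonds change.

Beyond the top the question is that of sequence in the two closing contacts. As for the sequence, along the path C4-C1 changes before N9-C7. Each bond also has a place on the path that marks its change. For the carbon-carbon contact, C4-C1 is half changed at 42% of the stretch of the path in which the bonds change. For the nitrogen-carbon contact, N9-C7 is half changed at 62% of that stretch.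

What remains is the product end, where the same two distances are now to be read as ring bonds, with the energy of the closed ring beside them. There, 99% into the stretch of the path in which the bonds change, the electronic energy at B3LYP-D3(BJ)/def2-SVP in the gas phase stands at 50.5 kcal/mol below the complex of the two partners; C4-C1 is 1.53 Å long (bond order 0.99), N9-C7 is 1.55 Å long (0.97).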